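I start with the bonds in `C[C@H:1]1[CH:9]=[C:5](c2ncco2)[CH2:4][S:6]1(=O)=O>>C/[CH:1]=[CH:9]\[C:5](c1ncco1)=[CH2:4].O=[S:6]=O`: C1-S6 and C4-S6 have to break. C1-C9 rises to a double bond. C5-C4 rises to a double bond. C9-C5 drops to a single bond. The ring as drawn has five members: C1, C9, C5, C4 and S6. C1 carries the methyl group, C5 carries the oxazole ring, and S6 carries both oxygens. The sulfur leaves with those two oxygens. As drawn, from left to right, this step is a cheletropic loss of sulfur dioxide from a 3-sulfolene to a diene.

I fix the geometries now. The saddle point and the minima on both sides were optimised at B3LYP-D3(BJ)/def2-SVP, and every other level is a single point on those geometries. That leaves me with questions. How high is the barrier at each level? How far apart do the levels put it? What is the reaction energy at each of them? The level is B3LYP-D3(BJ)/def2-SVP in the gas phase and the energies are given in electronic energy, unless something else is named; a barrier is counted from the reactant at its lowest located minimum.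

I go through the shifts now, level by level. My first stop changes two things at once, the basis set and the dispersion term: set against B3LYP-D3(BJ)/def2-SVP, B3LYP/6-31G(d)//B3LYP-D3(BJ)/def2-SVP raises the barrier, counted from the reactant at its lowest located minimum, by 3.0 kcal/mol, both in electronic energy in the gas phase. Next I change the dispersion term alone: at B3LYP-D3(BJ)/def2-SVP, in electronic energy, the D3(BJ) dispersion term moves the barrier, counted from the reactant at its lowest located minimum, by 0.3 kcal/mol, which counts as about the same. Then I change the basis set alone: set against B3LYP-D3(BJ)/def2-SVP, B3LYP-D3(BJ)/6-31G(d)//B3LYP-D3(BJ)/def2-SVP raises the barrier, counted from the reactant at its lowest located minimum, by 2.8 kcal/mol, both in electronic energy in the gas phase. Two levels remain, and I take them in turn. Set against B3LYP-D3(BJ)/def2-SVP, ωB97X-D/6-311+G(d,p)//B3LYP-D3(BJ)/def2-SVP raises the barrier, counted from the reactant at its lowest located minimum, by 10.4 kcal/mol, both in electronic energy in the gas phase. Now the other one: set against B3LYP-D3(BJ)/def2-SVP, ωB97X-D/def2-TZVP//B3LYP-D3(BJ)/def2-SVP raises the barrier, counted from the reactant at its lowest located minimum, by 14.9 kcal/mol, both in electronic energy in the gas phase.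

I turn to the barriers themselves, in the same order, with the geometry's own level at the head. For this saddle point, the barrier in electronic energy above the reactant at its lowest located minimum in the gas phase, always with the saddle point and the minima on both sides as optimised at B3LYP-D3(BJ)/def2-SVP, comes to 23.6 kcal/mol at B3LYP-D3(BJ)/def2-SVP, 26.6 kcal/mol at B3LYP/6-31G(d), 23.9 kcal/mol at B3LYP/def2-SVP, 26.4 kcal/mol at B3LYP-D3(BJ)/6-31G(d), 34.0 kcal/mol at ωB97X-D/6-311+G(d,p) and 38.5 kcal/mol at ωB97X-D/def2-TZVP.

Now the reaction energies, in that order again, for the step as drawn. The geometry's own level has a reaction energy in electronic energy between the separate, relaxed molecules of the two sides at B3LYP-D3(BJ)/def2-SVP in the gas phase that comes to 12.8 kcal/mol. Beside it I write down a reaction energy in electronic energy between the separate, relaxed molecules of the two sides at B3LYP/6-31G(d)//B3LYP-D3(BJ)/def2-SVP in the gas phase that comes to 8.9 kcal/mol and a reaction energy in electronic energy between the separate, relaxed molecules of the two sides at B3LYP/def2-SVP//B3LYP-D3(BJ)/def2-SVP in the gas phase that comes to 5.6 kcal/mol. Next I note a reaction energy in electronic energy between the separate, relaxed molecules of the two sides at B3LYP-D3(BJ)/6-31G(d)//B3LYP-D3(BJ)/def2-SVP in the gas phase that comes to 16.1 kcal/mol. The remaining two are a reaction energy in electronic energy between the separate, relaxed molecules of the two sides at ωB97X-D/6-311+G(d,p)//B3LYP-D3(BJ)/def2-SVP in the gas phase that comes to 16.1 kcal/mol and a reaction energy in electronic energy between the separate, relaxed molecules of the two sides at ωB97X-D/def2-TZVP//B3LYP-D3(BJ)/def2-SVP in the gas phase that comes to 20.6 kcal/mol.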